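`COC[C:6](/[CH:5]=[CH:2]\[CH:1]=[CH2:3])=[C:4]=O`

On the ketene of the reactant, C4 bears the oxygen and is otherwise bonded only to C6, while C6 carries a methoxymethyl group and the dienyl chain that begins at C5: `COC[C:6](/[CH:5]=[CH:2]\[CH:1]=[CH2:3])=[C:4]=O>>COC[C:6]1=[CH:5][CH:2]=[CH:1][CH2:3][C:4]1=O`. The step drawn here, read from left to right, is a six-electron ring closure of a dienylketene to a cyclohexa-2,4-dienone. Along the chain, C5 and C2 are joined by a double bond, drawn with C6 and C1 cis across it, and each of the two carries one hydrogen. C1 also carries one hydrogen and is doubly bonded to C3, a terminal methylene carbon. C4-C3 forms and closes a six-membered ring of C4, C6, C5, C2, C1 and C3. In the same step C4-C6 drops to a single bond, C5-C2 drops to a single bond and C1-C3 drops to a single bond, while C6-C5 rises to a double bond and C2-C1 rises to a double bond. The new ring of `COC[C:6]1=[CH:5][CH:2]=[CH:1][CH2:3][C:4]1=O` has C4 as a ketone carbon between the ring methylene C3 and C6, a ring carbon that bears the methoxymethyl group. Geometries from B3LYP-D3(BJ)/def2-SVP; on them electronic energies in the gas phase, barriers from the reactant at its lowest located minimum. -0.7 kcal/mol: by so much this step's barrier moves from M06-2X/def2-TZVP, 11.9 kcal/mol, to ωB97M-V/def2-TZVP, 11.2 kcal/mol. Over 115 steps of the class, computed alike, that change has a median of -0.7 kcal/mol; its middle eight tenths run from -1.1 kcal/mol to -0.4 kcal/mol: this step lies inside that span. An estimate for a next step of the class computed alike: its barrier at M06-2X/def2-TZVP and the class's median on top, 0.4 kcal/mol either way, for the barrier at ωB97M-V/def2-TZVP; eight of ten or more of the counted steps bear that out. Taken as it is, this step's barrier at M06-2X/def2-TZVP misses the one at ωB97M-V/def2-TZVP by 0.7 kcal/mol; the class's median added gives a sum of 11.2 kcal/mol, 0.0 kcal/mol away: within the allowance. This step is one of the 115 steps counted.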